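Question: for the shift of the nitroso group in `C[CH:6]([N:2]=[O:7])/[C:1](N)=[N:4]\O` that gives `C/C=C(\N)N(O)N=O`, how far does the computed barrier depend on the level at which the energies are evaluated?

Answer. One bond has to be made and one has to be broken. N4-N2 forms and C6-N2 breaks. With labels the step is written `C[CH:6]([N:2]=[O:7])/[C:1](N)=[N:4]\O>>C/[CH:6]=[C:1](\N)[N:4](O)[N:2]=[O:7]`. In the reactant the nitroso nitrogen N2 sits on the carbon C6, which also carries a methyl group. C6 is joined to C1, the carbon that bears the amino group and is doubly bonded to N4, and N4 carries the hydroxyl group. In the product N2 is attached to N4, while O7 stays on N2 throughout. The drawn structures show two further changes along the chain between the old and the new position. C6-C1 rises to a double bond. C1-N4 drops to a single bond. The nitroso group thus moves from one end of the three-atom unit made of C6, C1 and N4 to the other end, and the double bond moves the opposite way. At the saddle point the reacting atoms C6, C1, N4 and N2 form a ring of four, and O7 lies outside this ring.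

The saddle point and the minima on both sides of it were optimised at B3LYP-D3(BJ)/def2-SVP in the gas phase. Every other level enters as a single point on those geometries. What does the dispersion term do to the barrier? What does each of the two other levels with their own basis set do to it? How high is the barrier at each level in the end?

An energy convention is needed at this point: energies are given in electronic energy at B3LYP-D3(BJ)/def2-SVP in the gas phase, unless something else is named, and a barrier is counted from the minimum at the reactant end of the path.

The dispersion term comes before the rest, and here at B3LYP-D3(BJ)/def2-SVP, in electronic energy, the D3(BJ) dispersion term moves the barrier, counted from the minimum at the reactant end of the path, by 0.6 kcal/mol, which counts as about the same. Next in the order of levels, set against B3LYP-D3(BJ)/def2-SVP, M06-2X/def2-TZVP//B3LYP-D3(BJ)/def2-SVP raises the barrier, counted from the minimum at the reactant end of the path, by 9.4 kcal/mol, both in electronic energy in the gas phase. For the remaining level, set against B3LYP-D3(BJ)/def2-SVP, ωB97M-V/def2-TZVP//B3LYP-D3(BJ)/def2-SVP raises the barrier, counted from the minimum at the reactant end of the path, by 8.8 kcal/mol, both in electronic energy in the gas phase.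

With the shifts stated, the barriers themselves can be set side by side in one line: on the geometries optimised at B3LYP-D3(BJ)/def2-SVP, the saddle point's and those of the minima on both sides, the barrier in electronic energy above the minimum at the reactant end of the path in the gas phase comes to 27.8 kcal/mol at B3LYP-D3(BJ)/def2-SVP, 28.3 kcal/mol at B3LYP/def2-SVP, 37.2 kcal/mol at M06-2X/def2-TZVP and 36.6 kcal/mol at ωB97M-V/def2-TZVP.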